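`C[c:2]1o[cH:3][c:5](O)[c:7]1O`

A: Both reactions start from a five-membered ring of four carbons and one oxygen. Hydroxy groups sit on C5 and C7, and C3 carries a hydrogen. In both, C2-C3 forms, C2-C7 and C5-C3 each drop to a single bond, and C7-C5 rises to a double bond. The product holds a three-membered ring containing the oxygen, fused to a four-membered ring of carbons: `C[c:2]1o[cH:3][c:5](O)[c:7]1O>>C[C:2]12O[CH:3]1[C:5](O)=[C:7]2O`.

B: And what differs?

A: The group on C2. The methyl member `C[c:2]1o[cH:3][c:5](O)[c:7]1O` carries a methyl group there, the amino member `N[c:2]1o[cH:3][c:5](O)[c:7]1O` an amino group. C2 is one end of the new bond. The change sits on an atom that gains a bond.

B: Then the open questions: how high is the barrier in each member, how long is C2-C3 at each transition state, what charge sits on C2 and on C3, and where does each step end?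

A: Energies are given in electronic energy at ωB97M-V/def2-TZVP//B3LYP-D3(BJ)/def2-SVP in the gas phase, unless something else is named, and a barrier is counted from the minimum at the reactant end of the path. In the calculation, from the methyl member to the amino member the barrier in electronic energy above the minimum at the reactant end of the path at ωB97M-V/def2-TZVP//B3LYP-D3(BJ)/def2-SVP in the gas phase goes down by 18.1 kcal/mol, from 92.2 kcal/mol to 74.1 kcal/mol.

B: The group stands on C2, and C2-C3 is the one bond that forms. How long is it at each saddle point?

A: In the optimised structures, C2-C3 at the transition state of the amino member, 1.86 Å, is shorter than that bond at the transition state of the methyl member, 2.00 Å.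

B: What about the charges at the two ends of that bond?

A: The charges are IAO charges and the bond orders are of Wiberg's kind, in the IAO basis, at B3LYP-D3(BJ)/def2-SVP. At the atom that bears the group, the charge on C2 at the transition state of the methyl member, 0.36 e, is more negative than that at the transition state of the amino member, 0.41 e. At the other end of the new bond, the charge on C3 at the transition state of the methyl member, -0.28 e, and that at the transition state of the amino member, -0.26 e, are about the same.

B: Where does each transition state stand along the path?

A: The transition state of the methyl member is early, and the transition state of the amino member is central.

B: Where does each step end?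

A: As computed, the reaction energy in electronic energy between the minima at the two ends of the path at ωB97M-V/def2-TZVP//B3LYP-D3(BJ)/def2-SVP in the gas phase for the methyl member, 54.7 kcal/mol, and that for the amino member, 55.1 kcal/mol, are about the same.

B: And the barriers at the level of the geometries?

A: The methyl member has a barrier for the methyl member of 95.0 kcal/mol in electronic energy above the minimum at the reactant end of the path at B3LYP-D3(BJ)/def2-SVP in the gas phase. The amino member has a barrier for the amino member of 76.2 kcal/mol in electronic energy above the minimum at the reactant end of the path at B3LYP-D3(BJ)/def2-SVP in the gas phase.

B: Does the C2-C3 distance at the transition state go along with the barrier here?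

A: In this pair the lower barrier in electronic energy above the minimum at the reactant end of the path at ωB97M-V/def2-TZVP//B3LYP-D3(BJ)/def2-SVP in the gas phase goes with the shorter C2-C3 distance at the transition state.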